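The acetoxy member: `CC(=O)O[C:2]1=[C:7](C)[CH2:8][O:4][C:1](=O)[CH2:5]1>>CC(=O)O[C:2]([C:7](C)=[CH2:8])=[CH2:5].O=[C:1]=[O:4]`. The acetyl member: `CC(=O)[C:2]1=[C:7](C)[CH2:8][O:4][C:1](=O)[CH2:5]1>>CC(=O)[C:2]([C:7](C)=[CH2:8])=[CH2:5].O=[C:1]=[O:4]`. As drawn, from left to right, either reaction is a retro-hetero-Diels-Alder loss of carbon dioxide from a 3,6-dihydro-2-pyranone to a diene.

Both starting materials share the same six-membered ring of C1, O4, C8, C7, C2 and C5, a cyclic ester with its carbonyl at C1. A methyl group sits on C7, a double bond joins C2 and C7, and C5 and C8 are both methylene carbons. In both members two ring bonds break, C5-C1 and C8-O4, and the ring opens. C5-C2 rises to a double bond, C7-C8 rises to a double bond, and C2-C7 drops to a single bond. O4-C1 rises to a double bond. The one change is the group on C2: the acetoxy member has an acetoxy group, bonded to the ring through its oxygen, and the acetyl member has an acetyl group, bonded through its carbonyl carbon. C2 keeps that group and breaks none of its own bonds, and it stands directly next to C5, a carbon whose bond to C1 breaks. Each member gives carbon dioxide, built from C1, its carbonyl oxygen and O4, and an open-chain diene running C5, C2, C7, C8, with methylene ends at C5 and C8, the methyl group on C7 and the member's own group on C2.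

Gaps of 1.0 kcal/mol or less are left uncalled; either member's barrier starts from the reactant at its lowest located minimum; both levels are asked on one set of geometries, optimised at B3LYP-D3(BJ)/def2-SVP; electronic energy and the gas phase hold for every barrier here. At B3LYP-D3(BJ)/def2-SVP the barrier is 39.4 kcal/mol for the acetoxy member and 42.1 kcal/mol for the acetyl member; the acetoxy member's is the lower by 2.7 kcal/mol. For the acetoxy member the barrier at B3LYP-D3(BJ)/def2-TZVP is 36.3 kcal/mol, for the acetyl member it is 39.0 kcal/mol; the gap is 2.7 kcal/mol, and the lower barrier is the acetoxy member's. Going from B3LYP-D3(BJ)/def2-SVP to B3LYP-D3(BJ)/def2-TZVP, the barrier of the acetoxy member moves by -3.1 kcal/mol, that of the acetyl member by -3.1 kcal/mol: taken as the acetyl member's barrier less the acetoxy member's, the gap is +2.7 kcal/mol before the change and after, no move to the tenth. Among 387 counted pairs that 306 reactions of the class form, by size, the median move is 3.0 kcal/mol for a barrier and 0.4 kcal/mol for a gap, and eight gaps of ten move by 0.8 kcal/mol or less; where the gap is called at B3LYP-D3(BJ)/def2-SVP, in 267 pairs, the order holds at B3LYP-D3(BJ)/def2-TZVP in 244, turns in none and is too close to call in 23; this pair is among those counted. With a further pair of the class in view, carry the gap over from B3LYP-D3(BJ)/def2-SVP to B3LYP-D3(BJ)/def2-TZVP unchanged and allow 0.8 kcal/mol, which covers eight cases of ten; a single barrier is another matter: its median move, 3.0 kcal/mol, is at least twice the gap's, 0.4 kcal/mol; how true either level is lies outside these numbers. This pair's gap moves by 0.0 kcal/mol, within the 0.8 kcal/mol that eight of ten keep; the pair's order holds: the acetoxy member has the lower barrier at B3LYP-D3(BJ)/def2-SVP and at B3LYP-D3(BJ)/def2-TZVP.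

How often such an estimate holds was counted on some computed cases of the class; for further cases it may hold less often.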